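Notes to self on the nitrile oxide cycloaddition. What the forecaster could see: the two drawn structures, the list of bonds that change, the level and medium, and the questions asked. What it could not see: any number from the calculation. The whole step is `C[C:5]#[N+:6][O-:4].CC(=O)/[CH:1]=[CH:7]/C(F)(F)F>>CC(=O)[C@@H:1]1[C:5](C)=[N:6][O:4][C@H:7]1C(F)(F)F`. To fix the names, partner A is `C[C:5]#[N+:6][O-:4]`, which bears O4, C5 and N6, and partner B is `CC(=O)/[CH:1]=[CH:7]/C(F)(F)F`, which bears C1 and C7.

Reading the drawing. C5 is the carbon end of the three-atom unit and carries a methyl group; O4 is the oxygen end with the formal negative charge; N6 sits between them with the formal positive charge. In the alkene, C1 bears the acetyl group and C7 bears the trifluoromethyl group. C5-C1 forms and O4-C7 forms, so a five-membered ring closes in the product. C5-N6 drops to a double bond and C1-C7 drops to a single bond.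

Now the forecast. The forecaster reasoned that the acetyl and trifluoromethyl groups both pull electron density out of the double bond. It reasoned that the main orbital interaction would therefore run from the filled orbital of the three-atom unit to the empty orbital of the alkene, and that this pairing should keep the climb from the encounter complex small. The forecaster argued that the carbon end would engage more strongly, since it thought carbon-carbon bonding the stronger and more directional kind. It also mistakenly assumed the bigger coefficient of the empty orbital at the carbon next to the acetyl group; in an enone it lies at the far carbon of the double bond, here C7. The oxygen end was expected to stay further out, because the forecaster pictured repulsion from the fluorines and a weaker developing carbon-oxygen bond. Finally, the forecaster reasoned that trading pi bonding for two sigma bonds should release a lot of energy, so the saddle point should come at a stage where both new bonds are still long.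

On to the computed geometry, where the reacting atoms make a ring of five atoms and the acetyl carbonyl group is s-trans to the reacting C1-C7 double bond. The optimised saddle point has a C5-C1 distance of 2.19 Å at the transition state. The forecast of 2.20 Å for C5-C1 is 0.01 Å longer than the calculated value and counts as a hit. At the oxygen end the structure shows an O4-C7 distance of 2.17 Å. For this second contact, the forecast of 2.42 Å for O4-C7 is 0.25 Å longer than the calculated value. For reference, the finished ring has a C5-C1 distance of 1.52 Å at the product end of the path and an O4-C7 distance of 1.43 Å.

Next question: how far has the bonding come at that point? A definition is needed here: by bond order is meant the Wiberg bond order in the IAO basis, by charge the IAO charge, at B3LYP-D3(BJ)/def2-SVP. With that settled, C5-C1 stands at 30% of its change in bond order at the transition state, and O4-C7 stands at 29% of its change in bond order. Worth noting for later that the two forming bonds have made 30% of their change in bond order on average. As to where the saddle point lies on the path, the blind forecast that the transition state would be early holds: the saddle point is early.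

A look at the frontier orbitals, to have them on file: the gap from the HOMO of partner B to the LUMO of partner A at B3LYP-D3(BJ)/def2-SVP, 8.2 eV, is larger than the gap from the HOMO of partner A to the LUMO of partner B at B3LYP-D3(BJ)/def2-SVP, 4.4 eV. On the flow of charge between the molecules, partner A has given up 0.08 e of charge at the transition state. I also want the cost of bending each molecule into shape: the electronic distortion energy of partner B at B3LYP-D3(BJ)/def2-SVP in the gas phase, 6.6 kcal/mol, is smaller than that of partner A, 19.8 kcal/mol. Against that cost stands an electronic interaction energy of -22.5 kcal/mol between the two distorted partners at the transition state at B3LYP-D3(BJ)/def2-SVP in the gas phase.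

Last, the energies. Convention for these notes: the level is ωB97M-V/def2-TZVP//B3LYP-D3(BJ)/def2-SVP in the gas phase and the energies are given in electronic energy, unless something else is named; a barrier is counted from the complex of the two partners. Between the two ends the calculation finds a reaction energy of -40.4 kcal/mol in electronic energy between the minima at the two ends of the path at ωB97M-V/def2-TZVP//B3LYP-D3(BJ)/def2-SVP in the gas phase. The climb itself comes out as a barrier of 15.4 kcal/mol in electronic energy above the complex of the two partners at ωB97M-V/def2-TZVP//B3LYP-D3(BJ)/def2-SVP in the gas phase. The blind forecast of 13.5 kcal/mol for the barrier in electronic energy above the complex of the two partners at ωB97M-V/def2-TZVP//B3LYP-D3(BJ)/def2-SVP in the gas phase lies 1.9 kcal/mol under the calculated value and counts as a hit.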